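Take the reactant end of the path, where the ring is closed and every bond stands as drawn. The step in full is `C[C@@:4]1(c2cccc([N+](=O)[O-])c2)[CH:3]=[CH:5][CH2:2][S:1]1(=O)=O>>C/[C:4](c1cccc([N+](=O)[O-])c1)=[CH:3]/[CH:5]=[CH2:2].O=[S:1]=O`. As drawn, from left to right, this step is a cheletropic loss of sulfur dioxide from a 3-sulfolene to a diene. The reactant, `C[C@@:4]1(c2cccc([N+](=O)[O-])c2)[CH:3]=[CH:5][CH2:2][S:1]1(=O)=O`, holds a five-membered ring made of S1, C2, C5, C3 and C4. Sulfur S1 carries two oxygen atoms and is bonded to the methylene carbon C2 on one side and to C4 on the other. C4 bears a methyl group and a phenyl ring with a nitro group on it, and these two substituents stay on C4 on both sides of the reaction arrow. C3 and C5 each carry one hydrogen and are joined by the double bond of the ring.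

Setting the two sides against each other shows what must change. C4-S1 breaks and C2-S1 breaks, so S1 leaves with its two oxygen atoms as `O=S=O`. C4-C3 rises to a double bond, C5-C2 rises to a double bond, and C3-C5 drops to a single bond. What remains is the open chain of the diene `[CH2:2]=[CH:5]/[CH:3]=[C:4](/C)c1cccc([N+](=O)[O-])c1`, which runs from the substituted carbon C4 through C3 and C5 to the methylene end at C2.

The drawn structures leave several matters open. How high is the barrier to this change? Where along the path does the transition state lie? Do C4-S1 and C2-S1 change together or one after the other? How many stages does the path have?

The level is B3LYP-D3(BJ)/def2-SVP in the gas phase and the energies are given in electronic energy, unless something else is named; a barrier is counted from the minimum at the reactant end of the path. Bond orders are Wiberg bond orders in the IAO basis. The atoms to look at are those of the two bonds that tie S1 into the ring. 2% into the stretch of the path in which the bonds change, the electronic energy at B3LYP-D3(BJ)/def2-SVP in the gas phase stands at 3.8 kcal/mol above the minimum at the reactant end of the path; C4-S1 is 1.99 Å long (bond order 0.61), C2-S1 is 1.85 Å long (0.73).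

Next in view is the top of the climb. The transition state comes at 52% of the stretch of the path in which the bonds change. Judged by how far the bond changes have come, the transition state is central. For the two bonds to sulfur at that place, 52% into the stretch of the path in which the bonds change, the electronic energy at B3LYP-D3(BJ)/def2-SVP in the gas phase stands at 18.5 kcal/mol above the minimum at the reactant end of the path; C4-S1 is 2.48 Å long (bond order 0.25), C2-S1 is 2.26 Å long (0.37). The climb to this saddle point comes out as an 18.5 kcal/mol barrier in electronic energy above the minimum at the reactant end of the path at B3LYP-D3(BJ)/def2-SVP in the gas phase. Beside it stands a 32.4 kcal/mol barrier in electronic energy above the minimum at the reactant end of the path at ωB97M-V/def2-TZVP//B3LYP-D3(BJ)/def2-SVP in the gas phase.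

The question of sequence comes down to where in the stretch each bond to sulfur passes the middle of its change. C4-S1 reaches half of its change at 41% of the stretch of the path in which the bonds change, and C2-S1 reaches half of its change at 52% of that stretch. As for the number of stages, the path has a single stage.

Beyond the saddle point, attention goes to what remains of the two links between sulfur and the carbon chain. 98% into the stretch of the path in which the bonds change, the electronic energy at B3LYP-D3(BJ)/def2-SVP in the gas phase stands at 8.6 kcal/mol above the minimum at the reactant end of the path; C4-S1 is 2.82 Å long (bond order 0.05), C2-S1 is 2.84 Å long (0.06). The point at 98% of that stretch is not the path's end: its energy stands 9.1 kcal/mol above the minimum at the product end of the path. For the step as drawn, the calculation gives a reaction energy in electronic energy between the minima at the two ends of the path at B3LYP-D3(BJ)/def2-SVP in the gas phase that comes to -0.5 kcal/mol. On the same geometries the more reliable ωB97M-V/def2-TZVP gives this step a reaction energy of +10.7 kcal/mol. In electronic energy the step is therefore uphill, not downhill.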